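`C[SiH2:2][CH2:3][C@H:6](c1ccncc1)[F:9]`

A: Start with the atoms that react. Si2 carries a methyl group and two hydrogens, and it is bonded to the methylene carbon C3. C3 is bonded to C6, which carries F9, one hydrogen and a pyridine ring, attached at the ring carbon para to the nitrogen.

B: And the change as drawn?

A: Here it is: `C[SiH2:2][CH2:3][C@H:6](c1ccncc1)[F:9]>>C[SiH2:2][F:9].c1cc([CH:6]=[CH2:3])ccn1`. Si2-F9 forms. Si2-C3 breaks, and C6-F9 breaks in the same step. C3-C6 rises to a double bond, and the ring ends up with a vinyl group.

B: What do we call it?

A: The step drawn here, read from left to right, is a four-centre beta-elimination of a 2-substituted ethylsilane.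

B: How high is its saddle point, then, and which number do we call the barrier? Does that number move when the kind of energy, the level or the medium changes?

A: We need a reference for that. Here the level is ωB97M-V/def2-TZVP//B3LYP-D3(BJ)/def2-SVP in the gas phase, energies are told in electronic energy and a barrier is measured from the reactant at its lowest located minimum, save where something else is named. On that footing the calculation finds a 31.9 kcal/mol barrier in electronic energy above the reactant at its lowest located minimum at ωB97M-V/def2-TZVP//B3LYP-D3(BJ)/def2-SVP in the gas phase.

B: And with zero-point energy?

A: The saddle point then stands at a 30.3 kcal/mol barrier in electronic energy with zero-point energy above the reactant at its lowest located minimum at ωB97M-V/def2-TZVP//B3LYP-D3(BJ)/def2-SVP in the gas phase.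

B: Enthalpy?

A: Next comes a 30.3 kcal/mol barrier in enthalpy above the reactant at its lowest located minimum at ωB97M-V/def2-TZVP//B3LYP-D3(BJ)/def2-SVP in the gas phase.

B: Free energy?

A: Here we have a 30.2 kcal/mol barrier in free energy (harmonic, 1 atm) above the reactant at its lowest located minimum at ωB97M-V/def2-TZVP//B3LYP-D3(BJ)/def2-SVP in the gas phase.

B: What is the treatment of low modes after Grimme?

A: Each vibration's entropy lies between that of a harmonic oscillator and that of a free rotor, the softer vibrations lying closer to the rotor, while zero-point energy and enthalpy stay harmonic. With that treatment we reach a 30.2 kcal/mol barrier in free energy (low modes after Grimme, 1 atm) above the reactant at its lowest located minimum at ωB97M-V/def2-TZVP//B3LYP-D3(BJ)/def2-SVP in the gas phase.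

B: Now change the standard state.

A: The harmonic route arrives at a 30.2 kcal/mol barrier in free energy (harmonic, 1 M) above the reactant at its lowest located minimum at ωB97M-V/def2-TZVP//B3LYP-D3(BJ)/def2-SVP in the gas phase. The route through the low modes arrives at a 30.2 kcal/mol barrier in free energy (low modes after Grimme, 1 M) above the reactant at its lowest located minimum at ωB97M-V/def2-TZVP//B3LYP-D3(BJ)/def2-SVP in the gas phase.

B: How does this series look at the level of the geometries themselves?

A: Starting with the zero-point correction, the barrier, counted from the reactant at its lowest located minimum, falls by 1.6 kcal/mol when electronic energy with zero-point energy takes the place of electronic energy at B3LYP-D3(BJ)/def2-SVP in the gas phase. At the other end of the series, the barrier, counted from the reactant at its lowest located minimum, falls by 1.7 kcal/mol when free energy (low modes after Grimme, 1 M) takes the place of electronic energy at B3LYP-D3(BJ)/def2-SVP in the gas phase.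

B: Keep the same geometries and change the level. What comes out?

A: Side by side, with the saddle point and the minima on both sides kept as optimised at B3LYP-D3(BJ)/def2-SVP, the barrier in electronic energy above the reactant at its lowest located minimum in the gas phase comes to 33.6 kcal/mol at B3LYP-D3(BJ)/def2-SVP, 32.2 kcal/mol at PBE0-D3(BJ)/def2-TZVP, 38.4 kcal/mol at ωB97X-D/def2-SVP and 31.9 kcal/mol at ωB97M-V/def2-TZVP.

B: And each against the level of the geometry?

A: For the first comparison, set against B3LYP-D3(BJ)/def2-SVP, PBE0-D3(BJ)/def2-TZVP//B3LYP-D3(BJ)/def2-SVP lowers the barrier, counted from the reactant at its lowest located minimum, by 1.4 kcal/mol; both barriers are in electronic energy in the gas phase. For the second, set against B3LYP-D3(BJ)/def2-SVP, ωB97X-D/def2-SVP//B3LYP-D3(BJ)/def2-SVP raises the barrier, counted from the reactant at its lowest located minimum, by 4.8 kcal/mol; both barriers are in electronic energy in the gas phase.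

B: What about a continuum solvent?

A: Take the first solvent: going from the gas phase to a conductor-like polarizable continuum model of acetonitrile at B3LYP-D3(BJ)/def2-SVP, in electronic energy, lowers the barrier, counted from the reactant at its lowest located minimum, by 2.7 kcal/mol. With its second model, going from the gas phase to the SMD (solvation model based on density) continuum model of acetonitrile at B3LYP-D3(BJ)/def2-SVP, in electronic energy, lowers the barrier, counted from the reactant at its lowest located minimum, by 3.2 kcal/mol. For the other solvent, going from the gas phase to a conductor-like polarizable continuum model of toluene at B3LYP-D3(BJ)/def2-SVP, in electronic energy, lowers the barrier, counted from the reactant at its lowest located minimum, by 1.5 kcal/mol. With its second model, going from the gas phase to the SMD (solvation model based on density) continuum model of toluene at B3LYP-D3(BJ)/def2-SVP, in electronic energy, lowers the barrier, counted from the reactant at its lowest located minimum, by 1.5 kcal/mol.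

B: Where does the step lead?

A: The geometry's own level reports a reaction energy that comes to -18.2 kcal/mol in electronic energy between the minima at the two ends of the path at B3LYP-D3(BJ)/def2-SVP in the gas phase. The step has a reaction energy that comes to -20.9 kcal/mol in electronic energy between the minima at the two ends of the path at ωB97M-V/def2-TZVP//B3LYP-D3(BJ)/def2-SVP in the gas phase.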